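How high is the barrier for this step, and how far does the number differ from one level of theory to the next?

Good question, and we can take it slowly, beginning with the drawing: `CC(C)C[C:2]1=[CH:9][C@@H:4](C)[S:6](=O)(=O)[CH2:7]1>>CC(C)C[C:2](/[CH:9]=[CH:4]/C)=[CH2:7].O=[S:6]=O`. On the left stands a five-membered ring made of C2, C9, C4, S6 and C7. The sulfur S6 carries two oxygens and sits between C4 and C7. C4 bears a methyl group and one hydrogen, and C7 is a methylene carbon. C2 bears the isobutyl group and is joined by the ring's double bond to C9, which holds one hydrogen. On the right stand an open chain and sulfur dioxide. Reading across, C4-S6 breaks and C7-S6 breaks. C4-C9 rises to a double bond, C2-C7 rises to a double bond, and C9-C2 drops to a single bond.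

As drawn, from left to right, this step is a cheletropic loss of sulfur dioxide from a 3-sulfolene to a diene.

The saddle point and the minima on both sides were optimised at B3LYP-D3(BJ)/def2-SVP in gas phase, and each other level below is a single point on those structures. Two things are open, then. How high is the barrier at the level of those optimisations, and what does the reaction energy come to there? And what does each other level give for this saddle point?

What follows is electronic energy at B3LYP-D3(BJ)/def2-SVP in the gas phase wherever nothing else is named, with each barrier counted from the reactant at its lowest located minimum. The calculation finds a 19.5 kcal/mol barrier in electronic energy above the reactant at its lowest located minimum at B3LYP-D3(BJ)/def2-SVP in the gas phase for this step. Across the whole step comes an 11.2 kcal/mol reaction energy in electronic energy between the separate, relaxed molecules of the two sides at B3LYP-D3(BJ)/def2-SVP in the gas phase.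

For the same saddle point, next comes a 21.5 kcal/mol barrier in electronic energy above the reactant at its lowest located minimum at B3LYP/6-31G(d)//B3LYP-D3(BJ)/def2-SVP in the gas phase. The whole step comes with a 5.3 kcal/mol reaction energy in electronic energy between the separate, relaxed molecules of the two sides at B3LYP/6-31G(d)//B3LYP-D3(BJ)/def2-SVP in the gas phase. Set beside the starting number, going from B3LYP-D3(BJ)/def2-SVP to B3LYP/6-31G(d)//B3LYP-D3(BJ)/def2-SVP, in electronic energy in the gas phase, raises the barrier, counted from the reactant at its lowest located minimum, by 1.9 kcal/mol.

The saddle point now stands at a 31.2 kcal/mol barrier in electronic energy above the reactant at its lowest located minimum at M06-2X/def2-TZVP//B3LYP-D3(BJ)/def2-SVP in the gas phase. For the two sides the calculation gives an 18.2 kcal/mol reaction energy in electronic energy between the separate, relaxed molecules of the two sides at M06-2X/def2-TZVP//B3LYP-D3(BJ)/def2-SVP in the gas phase. Again beside the starting number, going from B3LYP-D3(BJ)/def2-SVP to M06-2X/def2-TZVP//B3LYP-D3(BJ)/def2-SVP, in electronic energy in the gas phase, raises the barrier, counted from the reactant at its lowest located minimum, by 11.6 kcal/mol.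

Finally the step has a 28.4 kcal/mol barrier in electronic energy above the reactant at its lowest located minimum at ωB97X-D/6-311+G(d,p)//B3LYP-D3(BJ)/def2-SVP in the gas phase. Its two sides are separated by a 14.4 kcal/mol reaction energy in electronic energy between the separate, relaxed molecules of the two sides at ωB97X-D/6-311+G(d,p)//B3LYP-D3(BJ)/def2-SVP in the gas phase. Last comes the shift for this saddle point: going from B3LYP-D3(BJ)/def2-SVP to ωB97X-D/6-311+G(d,p)//B3LYP-D3(BJ)/def2-SVP, in electronic energy in the gas phase, raises the barrier, counted from the reactant at its lowest located minimum, by 8.8 kcal/mol.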